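What sits on and next to the reacting atoms? In `[CH2:3]=[N+:8]=[N-:7]` the methylene carbon C3 is joined to N8, which bears the formal positive charge, and N7 at the end bears the negative one. In `O=[N+]([O-])/[CH:1]=[CH:5]/C1CC1` the alkene carbon C1 carries the nitro group and its neighbour C5 carries the cyclopropyl ring, the two groups lying trans across the double bond.

Which bonds must change to reach `O=[N+]([O-])[C@H:1]1[CH2:3][N:8]=[N:7][C@@H:5]1C1CC1`? C3-C1 forms and N7-C5 forms. C1-C5 and C3-N8 each drop to a single bond. The reacting atoms make a ring of five atoms at the transition state.

How high would one put the climb from the structures alone? The forecaster reasoned that the nitro group lowers the empty orbital of the alkene and so narrows the gap to the filled orbital of the diazo partner. The barrier should then lie at the low end for additions of this kind. The forecaster thought that the cyclopropyl group hampers the approach of N7 somewhat and that its conjugation helps in return, so that its net effect would be small.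

What would the reaction energy be? The forecaster argued that two pi bonds are traded for two sigma bonds and that the diazo partner sheds its charge separation. It reasoned that the lost conjugation of the nitroalkene takes something back, and the balance was still expected to be strongly favourable.

Before any energy, the convention: the level is ωB97M-V/def2-TZVP//B3LYP-D3(BJ)/def2-SVP in the gas phase and the energies are given in electronic energy, unless something else is named; a barrier is counted from the separated molecules. For the saddle point the calculation finds a barrier of 13.8 kcal/mol in electronic energy above the separated molecules at ωB97M-V/def2-TZVP//B3LYP-D3(BJ)/def2-SVP in the gas phase. The blind forecast of 11.0 kcal/mol for the barrier in electronic energy above the separated molecules at ωB97M-V/def2-TZVP//B3LYP-D3(BJ)/def2-SVP in the gas phase came out 2.8 kcal/mol too low. The product side comes with a -37.3 kcal/mol reaction energy in electronic energy between the separate, relaxed molecules of the two sides at ωB97M-V/def2-TZVP//B3LYP-D3(BJ)/def2-SVP in the gas phase. On that second quantity, the blind forecast of -36.0 kcal/mol for the reaction energy in electronic energy between the separate, relaxed molecules of the two sides at ωB97M-V/def2-TZVP//B3LYP-D3(BJ)/def2-SVP in the gas phase came out 1.3 kcal/mol too high, which counts as a hit.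

From where else can the same saddle point be counted? The two partners form a complex on their way in, and from it one obtains a barrier of 18.7 kcal/mol in electronic energy above the complex of the two partners at ωB97M-V/def2-TZVP//B3LYP-D3(BJ)/def2-SVP in the gas phase. At the level of the geometry itself, counted from the complex of the two partners the barrier in electronic energy at B3LYP-D3(BJ)/def2-SVP in the gas phase is 7.1 kcal/mol higher than counted from the separated molecules. One caution: in a basis of this size each partner borrows the other's basis functions once the two are close, which lowers the complex and the transition state by a few kcal/mol against the separated molecules (basis-set superposition).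

What do other levels make of the same geometries? Side by side, the barrier in electronic energy above the separated molecules in the gas phase, always with the saddle point and the minima on both sides as optimised at B3LYP-D3(BJ)/def2-SVP, comes to 10.7 kcal/mol at B3LYP-D3(BJ)/def2-SVP, 13.5 kcal/mol at B3LYP-D3(BJ)/def2-TZVP, 12.5 kcal/mol at M06-2X/6-311+G(d,p), 9.5 kcal/mol at PBE0-D3(BJ)/def2-SVP and 13.8 kcal/mol at ωB97M-V/def2-TZVP.

What does a surrounding medium do to the climb? For acetonitrile, going from the gas phase to the SMD (solvation model based on density) continuum model of acetonitrile at B3LYP-D3(BJ)/def2-SVP, in electronic energy, moves the barrier, counted from the separated molecules, by 0.0 kcal/mol, which counts as about the same. For toluene, going from the gas phase to the SMD (solvation model based on density) continuum model of toluene at B3LYP-D3(BJ)/def2-SVP, in electronic energy, moves the barrier, counted from the separated molecules, by 0.1 kcal/mol, which counts as about the same.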